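The bonds to make and break, named by their atom labels, come straight from the drawing: `O=[C:3]=[CH:1]C(F)(F)F.CCO[CH:7]=[CH2:9]>>CCO[C@H:7]1[C@H:1](C(F)(F)F)[C:3](=O)[CH2:9]1`. The step drawn here, read from left to right, is a [2+2] cycloaddition of a ketene with an alkene to a cyclobutanone. Two bonds form, C1-C7 and C3-C9. No bond is cut outright on either side of the arrow. C1-C3 drops to a single bond, and C9-C7 drops to a single bond. On the left, the ketene is a chain of oxygen, C3 and C1, with a double bond on each side of C3. Its C1 carries one hydrogen and the trifluoromethyl group. The alkene partner has two carbons: C7 carries one hydrogen and an ethoxy group joined through its oxygen, and C9 is a methylene end with two hydrogens. On the right stands one molecule, a four-membered ring of carbons in the order C1, C3, C9, C7. C3 is the ketone carbon of that ring, and C9 is now the ring's methylene. The trifluoromethyl group and the ethoxy group stand on neighbouring ring atoms. C1 and C7 are stereocentres in the product, each with one hydrogen, and the drawing fixes the configuration at both. Each reaction energy is taken between the separate, relaxed molecules of the two sides; the energies are electronic, in the gas phase; both levels are run on one set of geometries, from B3LYP-D3(BJ)/def2-SVP. The reaction energy of this step is -21.9 kcal/mol at B3LYP/def2-SVP, -27.4 kcal/mol at B3LYP-D3(BJ)/def2-SVP, a shift of -5.5 kcal/mol. For this class (85 counted steps), the median shift is -6.2 kcal/mol, with eight of ten between -7.5 kcal/mol and -5.0 kcal/mol; among those counted, this step lies inside that span. Given a further step of the class, its reaction energy at B3LYP/def2-SVP less 6.2 kcal/mol stands for the one at B3LYP-D3(BJ)/def2-SVP; 1.3 kcal/mol is the margin, as far as that span reaches from the median; it is the shift's spread that the margin measures: how near either level comes to the true value is another matter. Worked on this step, -21.9 kcal/mol less 6.2 kcal/mol makes -28.1 kcal/mol; at B3LYP-D3(BJ)/def2-SVP the calculation gives -27.4 kcal/mol; the two values lie 0.7 kcal/mol apart, inside the margin.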